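Start with what the forecaster had on the desk, and what it lacked. It had the two drawn structures, the list of bonds that change, and the method to be used. It had no energy, no length and no bond order from the calculation. You are in the same position for the next few minutes, so look at the drawing with me.

The reactant is `C[C@@H]1C[C@:8]2([O:9][CH2:1]2)[CH2:2]1`. A four-membered carbon ring and a three-membered ring with an oxygen share one atom, C8. The small ring consists of C8, O9 and C1. The methyl group stands on the ring carbon opposite C8 and takes no part. The product is `C[C@@H]1C[C-:8]=[O+:9][CH2:1][CH2:2]1`, a six-membered ring in which C8 is drawn with a negative formal charge and O9 with a positive one.

Which bonds have to change? C2-C8 breaks, C8-C1 breaks, and C2-C1 forms. Two bonds break and one forms, and the three reacting carbons C1, C2 and C8 make up a ring of three atoms at the saddle point. C2 lets go of C8 and takes hold of C1.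

Now the reasoning from the structures alone. The forecaster reasoned that opening both small rings into a six-membered one would help the step along. It also expected oxygen to support the carbon left with only two neighbours. Against this, the forecaster argued that two bonds are given up for one, so the barrier should be that of a skeletal rearrangement of a saturated molecule, and it expected ring opening to take something off that figure. The forecaster thought the product would lie above the reactant, so the saddle point should look like the product. It therefore expected C8-C1 to be stretched a long way there, and it expected C2 to have come close to C1, with the new contact the shorter of the two distances.

How does the saddle point look in the optimised structure? Take the new bond to begin with: the geometry has C2-C1 measuring 1.92 Å at the transition state, against C2-C1 measuring 1.51 Å at the product end of the path. The blind forecast of 2.05 Å for C2-C1 at the transition state came out 0.13 Å too long, which counts as a hit.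

What about the bond of the three-membered ring? The calculation starts from C8-C1 measuring 1.47 Å at the reactant end of the path and arrives at C8-C1 measuring 1.79 Å at the transition state. For this distance, the forecast of 2.15 Å for C8-C1 came out 0.36 Å too long. The guess that the new C2-C1 contact would be the shorter of the two distances does not hold: at the transition state, C8-C1 is the shorter.

The third side of the triangle is the bond of the four-membered ring, and here you find C2-C8 measuring 1.53 Å at the reactant end of the path and C2-C8 measuring 1.88 Å at the transition state.

Lengths are one way of asking how far a bond has come; bond orders are another. A word on definitions: the charges are IAO charges and the bond orders are of Wiberg's kind, in the IAO basis, at B3LYP-D3(BJ)/def2-SVP. Bond by bond, C2-C1 has made 47% of its change in bond order at the transition state, and C2-C8 has made 51% of its change in bond order. For the remaining one, C8-C1 has made 56% of its change in bond order. Over the whole triangle, the three forming and breaking bonds have made 51% of their change in bond order on average, and the structure carries a synchronicity of 0.95 at the transition state. Where on the path does that put the saddle point? The blind forecast that the transition state would be late does not hold: the transition state is central.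

Is it a true saddle point, and which motion carries the molecule across? The frequencies show a single imaginary frequency of 626i cm-1. Within that mode, of the stretching of the three forming and breaking bonds in the imaginary mode, C2-C8 makes up 47%, and of the stretching of the three forming and breaking bonds in the imaginary mode, C2-C1 makes up 38%.

That leaves the energies, and you need the convention for them: the level is ωB97M-V/def2-TZVP//B3LYP-D3(BJ)/def2-SVP in the gas phase and the energies are given in electronic energy, unless something else is named; a barrier is counted from the minimum at the reactant end of the path. From one end of the path to the other, the computed profile has a reaction energy in electronic energy between the minima at the two ends of the path at ωB97M-V/def2-TZVP//B3LYP-D3(BJ)/def2-SVP in the gas phase that comes to 19.9 kcal/mol. How high is the climb to the triangle of C1, C2 and C8? The answer from the calculation is a barrier in electronic energy above the minimum at the reactant end of the path at ωB97M-V/def2-TZVP//B3LYP-D3(BJ)/def2-SVP in the gas phase that comes to 90.2 kcal/mol. On the height, the blind forecast of 48.0 kcal/mol for the barrier in electronic energy above the minimum at the reactant end of the path at ωB97M-V/def2-TZVP//B3LYP-D3(BJ)/def2-SVP in the gas phase came out 42.2 kcal/mol too low.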